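The bonds to make and to break carry their atom labels in the drawn reaction: `CCOC(=O)[C:7]([CH:5]=[CH2:9])=[N+:8]=[N-:4]>>CCOC(=O)[C:7]1=[CH:5][CH2:9][N:4]=[N:8]1`. The step drawn here, read from left to right, is a 1,5-electrocyclisation of a vinyldiazo compound to a 3H-pyrazole. The bond to make is C9-N4, and it joins the two ends of an open chain of five atoms, C9, C5, C7, N8 and N4. The starting molecule is an ethyl ester whose alpha carbon, C7, carries the ester group, C5 of the vinyl group and N8 of the diazo group. C5 has one hydrogen, and C9, the vinyl end, has two. N8 is drawn with a positive formal charge and the terminal N4 with a negative one. No bond is drawn as breaking outright: C9-C5 drops to a single bond, C5-C7 rises to a double bond, and the carbon-nitrogen bond at C7 is drawn single in the product. What is new in the product is its five-membered ring, closed through C9-N4 and free of formal charges: C9 is now a methylene carbon between C5 and N4, and C7 bears the ester group on the ring's carbon-carbon double bond. In this class one molecule passes through the saddle point; level, geometries and harmonic frequencies: B3LYP-D3(BJ)/def2-SVP, gas phase; both barriers count from the reactant at its lowest located minimum. The zero-point energy is the vibrational energy left at absolute zero; the saddle point's share less the starting point's is added to the electronic barrier. The electronic barrier of this step, 29.1 kcal/mol, becomes 28.2 kcal/mol with zero-point energy: the correction amounts to -0.9 kcal/mol. Four in five of 74 counted steps of the class show a correction from -1.2 kcal/mol to -0.8 kcal/mol, median -1.0 kcal/mol; this step's correction lies inside that range. With 1.0 kcal/mol taken off, the electronic barrier met the barrier with zero-point energy within 0.2 kcal/mol in at least four of five counted steps; the same serves for a further step of the class. Here: 28.1 kcal/mol with the median correction, 28.2 kcal/mol by the calculation: 0.1 kcal/mol apart, inside the margin.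

How often such an estimate holds was counted on some computed cases of the class; for further cases it may hold less often.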